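The forecaster thought first of a ring closure inside one molecule. I start there too and look at `C/C(=[N+](\C)[O-:2])[C:1]#[C:6]C`. O2 carries the formal negative charge and sits on the positively charged nitrogen. That nitrogen is doubly bonded to a carbon, and this carbon is bonded to C1. C1 is triply bonded to C6, and C6 ends in a methyl group. I count the atoms from O2 round to C6. The ring has five members. The one new bond is C6-O2, which forms. The product is `CC1=[C:1]=[C:6](C)[O:2]N1C`.

Now the reasoning from the structures alone. The forecaster reasoned that the oxygen lone pair would push into C6 while the alkyne electrons would shift toward the ring. It thought the methyl group on C6 would slightly disfavour attack at that carbon. The forecaster judged the main cost to be the bending of the linear alkyne, plus a loss of conjugation in the nitrone part. To the forecaster the cumulated double bonds inside a small ring would make an uncomfortable product, so the reaction should release little energy. The forecaster concluded that the transition state should sit in the middle of the path. It reasoned that the new carbon-oxygen bond would still be long there. The forecaster argued that the shift of electrons would be allowed and the partners already conjugated, so the barrier should be moderate.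

I commit to that picture and move on to geometry. The calculation gives C6-O2 measuring 2.00 Å at the transition state. At the far end it gives C6-O2 measuring 1.40 Å at the product end of the path.

How far has the bonding gone at the saddle point? A convention comes in here: charges are IAO charges and bond orders are Wiberg bond orders in the IAO basis, at B3LYP-D3(BJ)/def2-SVP. The calculation gives a C6-O2 bond order of 0.38 at the transition state and a C6-C1 bond order of 2.27. On progress, C6-O2 has made 32% of its change in bond order. On the course of events, along the path the bonds change in one stage.

What do the charges say? On the carbon under attack the calculation gives -0.02 e on C6 at the reactant end of the path and then 0.13 e on C6 at the transition state. On the oxygen it gives -0.48 e on O2 at the reactant end of the path and then -0.44 e on O2 at the transition state.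

Now I need energies. The convention: what follows is electronic energy at ωB97M-V/def2-TZVP on geometries from B3LYP-D3(BJ)/def2-SVP in the gas phase wherever nothing else is named, with each barrier counted from the minimum at the reactant end of the path. The calculation gives a barrier of 15.1 kcal/mol in electronic energy above the minimum at the reactant end of the path at ωB97M-V/def2-TZVP//B3LYP-D3(BJ)/def2-SVP in the gas phase. For the whole step it gives a reaction energy of -2.6 kcal/mol in electronic energy between the minima at the two ends of the path at ωB97M-V/def2-TZVP//B3LYP-D3(BJ)/def2-SVP in the gas phase.

I go through the items one by one. On the length of the new bond: the blind forecast of 2.05 Å for C6-O2 at the transition state came out 0.05 Å too long, which counts as a hit. On the place of the saddle point along the path: the blind forecast that the transition state would be central does not hold: the saddle point is early. On the barrier: the blind forecast of 24.0 kcal/mol for the barrier in electronic energy above the minimum at the reactant end of the path at ωB97M-V/def2-TZVP//B3LYP-D3(BJ)/def2-SVP in the gas phase came out 8.9 kcal/mol too high.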